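The forecaster saw only the drawn structures, the bonds that change and the method to be used; it saw no energy and no geometry. The starting material is `[H]/N=C\CC(O)N(C)C`, and with labels the step is `[H]/N=C\C[CH:5]([OH:4])[N:8](C)C>>[H]/N=C\C/[C-:5]=[O+:4]/[H].C[NH:8]C`. C5 carries a hydrogen H5, a hydroxyl group through O4 and a dimethylamino group through N8. In this step N8-H5 forms, C5-H5 breaks and C5-N8 breaks. Both leaving pieces come off the same carbon, so dimethylamine `C[NH:8]C` departs and C5 is left with two neighbours in `[H]/N=C\C/[C-:5]=[O+:4]/[H]`. The three reacting atoms C5, H5 and N8 make up a ring of three atoms at the transition state.

The forecaster reasoned that the fragment left behind would be costly to make even with the hydroxyl group next to the bare carbon. It reasoned that the way back, amine returning to that carbon, should need almost no climb of its own. The barrier was therefore expected to be the cost of the products plus a small extra. The forecaster argued that so costly a step should have a transition state that looks like the products. It pictured the hydrogen as more than midway across, so that the bond from C5 to H5 would be clearly stretched and the new bond from N8 to H5 would already be short.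

Now the calculation, geometry before energy. The hydrogen starts with C5-H5 at 1.11 Å at the reactant end of the path, and the amine nitrogen with C5-N8 at 1.45 Å. At the saddle point the calculation gives 1.31 Å for N8-H5 and 1.24 Å for C5-H5 and 2.22 Å for C5-N8 at the transition state. Once the amine has left, the calculation puts N8-H5 at 1.02 Å at the product end of the path.

How far has each bond gone? A word on terms: by bond order is meant the Wiberg bond order in the IAO basis, by charge the IAO charge, at B3LYP-D3(BJ)/def2-SVP. The calculation finds that N8-H5 stands at 38% of its change in bond order at the transition state, and that C5-H5 stands at 38% of its change in bond order. For the bond to the leaving amine, C5-N8 stands at 58% of its change in bond order. Over the set, the three forming and breaking bonds have made 45% of their change in bond order on average. The oxygen takes part as well, with a C5-O4 bond order of 1.20. As to the course of the step, the path runs in one stage.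

For the energies, the level is ωB97M-V/def2-TZVP//B3LYP-D3(BJ)/def2-SVP in the gas phase and the energies are given in electronic energy, unless something else is named; a barrier is counted from the minimum at the reactant end of the path. The calculation gives a barrier of 80.7 kcal/mol in electronic energy above the minimum at the reactant end of the path at ωB97M-V/def2-TZVP//B3LYP-D3(BJ)/def2-SVP in the gas phase. For the products it gives a reaction energy of 60.4 kcal/mol in electronic energy between the minima at the two ends of the path at ωB97M-V/def2-TZVP//B3LYP-D3(BJ)/def2-SVP in the gas phase. At this level, the way back from the minimum at the product end needs more of a climb than the forecaster expected.

Item by item, then. On the barrier: the blind forecast of 62.0 kcal/mol for the barrier in electronic energy above the minimum at the reactant end of the path at ωB97M-V/def2-TZVP//B3LYP-D3(BJ)/def2-SVP in the gas phase came out 18.7 kcal/mol too low. On the place of the transition state along the path: the blind forecast that the transition state would be late does not hold: the transition state is central. On the new bond to nitrogen: the blind forecast of 1.30 Å for N8-H5 at the transition state came out 0.01 Å too short, which counts as a hit. On the bond that gives up the hydrogen: the forecast of 1.40 Å for C5-H5 came out 0.16 Å too long.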